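Two chlorines on one carbon, a trimethylsilyl group on one end of a triple bond, a hydrogen on the other end: that is what sits at the reacting atoms of `[Cl:7][C:9][Cl:6].C[Si](C)(C)[C:8]#[CH:3]>>C[Si](C)(C)[C:8]1=[CH:3][C@:9]1([Cl:7])[Cl:6]`. The step drawn here, read from left to right, is an addition of a singlet carbene to an alkyne (a cyclopropene forms).

Now the partners one by one. Dichlorocarbene, `[Cl:7][C:9][Cl:6]`, is a single carbon, C9, carrying Cl7 and Cl6. As drawn, C9 has two bonds, no hydrogen and no formal charge. Trimethylsilylacetylene, `C[Si](C)(C)[C:8]#[CH:3]`, is a terminal alkyne with its triple bond between C8 and C3. C8 carries the silicon, and the silicon carries three methyl groups. C3 carries the hydrogen. The two ends of the triple bond therefore bear different groups, while C9 bears the same atom twice.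

Two bonds form in this step, and C9 is an end of each: C9-C3 is one new bond, C9-C8 the other. C3 and C8 stay bonded to each other, by a triple bond in the alkyne and by a double bond in the product. No bond is drawn as breaking, and no atom leaves either partner. Nothing at the silicon or its methyl groups is drawn as changing.

The product, `C[Si](C)(C)[C:8]1=[CH:3][C@:9]1([Cl:7])[Cl:6]`, is a three-membered ring of C3, C8 and C9 with the double bond C3-C8 inside it: C9 now bears two chlorines and two ring bonds, C8 the trimethylsilyl group, C3 the hydrogen.

On geometries from B3LYP-D3(BJ)/def2-SVP throughout: electronic energies in the gas phase, with barriers from the complex of the two partners. The two molecules first bind to a complex that lies 5.9 kcal/mol below them at B3LYP-D3(BJ)/def2-SVP; the saddle point lies above that complex and 2.3 kcal/mol below the separated molecules: hence the barriers here count from the complex. Keep basis-set superposition in mind: with a double-zeta basis, partners that sit close use each other's basis functions, so the complex and the saddle point both come out a few kcal/mol too low relative to the separated molecules. The barrier of this step: 3.6 kcal/mol at B3LYP-D3(BJ)/def2-SVP; 4.5 kcal/mol at B3LYP-D3(BJ)/def2-TZVP; the move, +0.9 kcal/mol. That move has a median of +0.6 kcal/mol in its class (111 steps computed alike) and runs from 0.0 kcal/mol to +1.1 kcal/mol in eight of ten: this step lies inside that span. What to allow for on a next step of this class computed alike: 0.6 kcal/mol around the barrier at B3LYP-D3(BJ)/def2-SVP with the class's median added, as in eight of ten or more of these steps. This step's own sum, 4.2 kcal/mol, misses its barrier at B3LYP-D3(BJ)/def2-TZVP by 0.3 kcal/mol: within the allowance; without the median added the miss is 0.9 kcal/mol; this step is itself among the 111 steps counted.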